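In `Fc1ccccc1[C:2]([CH:8]=[C:6]=[O:10])=[O:5].FC(F)(F)[CH:7]=[O:9]>>Fc1ccccc1[C:2]1=[CH:8][C:6](=[O:10])[O:9][C@@H:7](C(F)(F)F)[O:5]1`, the groups beside the reacting atoms can be read off the drawing: an ortho-fluorophenyl ring on C2, one hydrogen on C8, and a trifluoromethyl group with one hydrogen on C7. As drawn, from left to right, this step is a [4+2] cycloaddition of an alpha-oxoketene with a carbonyl compound to a 1,3-dioxin-4-one.

The oxoketene `[O:10]=[C:6]=[CH:8][C:2](=[O:5])c1ccccc1F` carries a ketone carbonyl, C2 double-bonded to O5, on C8, and C8 is double-bonded in turn to the ketene carbon C6, which holds O10. The aldehyde `[O:9]=[CH:7]C(F)(F)F` offers one carbonyl group, C7 double-bonded to O9. Four atoms of the oxoketene, O5, C2, C8 and C6, make up a chain of alternating double and single bonds, with O5 and C6 at its ends; the aldehyde contributes the two atoms C7 and O9. Two bonds form: O5-C7 joins the oxygen end of the chain to the aldehyde carbon, and C6-O9 joins the carbon end of the chain to the aldehyde oxygen. Along the chain, O5-C2 drops to a single bond, C2-C8 rises to a double bond, and C8-C6 drops to a single bond. In the aldehyde part, C7-O9 drops to a single bond. Every atom of both reactants ends up in the one product, `[O:10]=[C:6]1[CH:8]=[C:2](c2ccccc2F)[O:5][C@H:7](C(F)(F)F)[O:9]1`, which holds a new six-membered ring of O5, C2, C8, C6, O9 and C7. There C7 bears two ring oxygens, the trifluoromethyl group and a hydrogen, and is drawn as a stereocentre, while C6 bears O10 as a carbonyl oxygen beside the ring oxygen O9.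

Geometries from B3LYP-D3(BJ)/def2-SVP; on them electronic energies in the gas phase, barriers from the complex of the two partners. Counted from the separated molecules this step's barrier at B3LYP/def2-SVP is 1.8 kcal/mol: the two first bind to a complex 4.2 kcal/mol below them, and it is from that complex that the climb to the saddle point starts; so the barriers here count from it. The depth of the complex is no sharp number here: in a double-zeta basis close partners borrow each other's basis functions, and that lowers both the complex and the transition state by a few kcal/mol against the separated molecules. This step's barrier reads 6.0 kcal/mol at B3LYP/def2-SVP and 4.7 kcal/mol at B3LYP-D3(BJ)/def2-SVP, a move by -1.3 kcal/mol. Its class, 248 steps computed alike, has a median of -0.7 kcal/mol for that change, with eight of ten from -1.7 kcal/mol to +1.4 kcal/mol: this step lies inside that span. What to allow for on a next step of this class computed alike: 2.1 kcal/mol around the barrier at B3LYP/def2-SVP with the class's median added, as in eight of ten or more of these steps. For this step the sum is 5.3 kcal/mol and the barrier at B3LYP-D3(BJ)/def2-SVP 4.7 kcal/mol: 0.6 kcal/mol apart, within the allowance; with nothing added the two barriers lie 1.3 kcal/mol apart; this step is itself among the 248 steps counted.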